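`C/N=[C:7](\C)[N+:2]([NH-:8])=[C:5](C)C`

N8-C7 has to be made and C7-N2 has to be broken in the step `C/N=[C:7](\C)[N+:2]([NH-:8])=[C:5](C)C>>C/N=[C:7](\C)[NH:8][N:2]=[C:5](C)C`. Steps of two public data sets, computed anew, with the same pattern of forming, breaking and order-changing bonds between the same elements make up its class.

The reactant is an overall neutral molecule drawn with two formal charges on adjacent nitrogen atoms: plus on N2 and minus on N8. N2 has three neighbours, namely C7, N8 and C5, and its link to C5 is drawn as a double bond. N8 has two neighbours, N2 and one hydrogen. C5 carries two methyl groups and no hydrogen. C7 is an imine carbon: it carries one methyl group and a double bond to a further nitrogen atom, and that nitrogen carries a methyl group of its own. These substituents of C7 appear unchanged on both sides of the arrow, and so do the two methyl groups of C5.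

The change is confined to the attachment of C7. The carbon is bound to N2 in the reactant and to N8 in the product, so the whole imine unit passes from one nitrogen atom to its neighbour. The single bond between the two nitrogen atoms stands on both sides of the arrow, the hydrogen stays on N8, and C5-N2 is drawn as a double bond on both sides.

Every atom of the product is drawn uncharged. Its new bond is N8-C7: N8 now bears C7, N2 and its hydrogen, while N2 bears N8 and C5.

Counted from the minimum at the reactant end of the path: electronic energies, gas phase, geometries from B3LYP-D3(BJ)/def2-SVP throughout. The barrier of this step: 29.0 kcal/mol at B3LYP/def2-SVP; 29.8 kcal/mol at B3LYP-D3(BJ)/def2-SVP; the move, +0.8 kcal/mol. Among the 59 steps of its class computed alike the median move is +0.3 kcal/mol; between -0.6 kcal/mol and +0.7 kcal/mol lie eight of ten: this step lies over the upper end of that span. A small median move, +0.3 kcal/mol: what counts on a next step of this class computed alike is the allowance, 0.9 kcal/mol around the barrier at B3LYP/def2-SVP with the median added: it held in eight of ten or more of these steps. This step's own sum, 29.3 kcal/mol, misses its barrier at B3LYP-D3(BJ)/def2-SVP by 0.5 kcal/mol: within the allowance; the allowance is the longer of the span's two sides, so a step beyond the span's nearer end can still lie within the allowance; taken as it is, the barrier at B3LYP/def2-SVP misses that at B3LYP-D3(BJ)/def2-SVP by 0.8 kcal/mol; this step is itself among the 59 steps counted.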